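`C[C:9](C)(C)[C:6](O)(O)[OH:7]`

The ring of atoms in which the bonds change has four members at the saddle point, C9, C6, O7 and H7, and they belong to the step drawn as `C[C:9](C)(C)[C:6](O)(O)[OH:7]>>O[C:6](O)=[O:7].C[CH:9](C)C`. The steps classed with this one are steps that start from one molecule, taken from two public data sets and computed anew; they share one pattern of bonds with it: a carbon-hydrogen bond forms, a carbon-carbon bond breaks, a hydrogen-oxygen bond breaks and a carbon-oxygen single bond becomes a double bond. For the class it counts which bonds change and which of them share an atom, nothing else in the molecule; no member has more than 10 non-hydrogen atoms. The reactant, `C[C:9](C)(C)[C:6](O)(O)[OH:7]`, is one neutral molecule built around C9-C6, a bond between two carbons that carry no hydrogen. C9 and its three methyl groups form a tert-butyl group on C6. C6 bears three oxygens, each of them a hydroxyl oxygen: O7 and two further ones that have no label. H7 is the hydrogen on O7, whose only neighbours are C6 and H7. No formal charge stands anywhere in the drawing. In the step, C9-C6 breaks, H7-O7 breaks, C9-H7 forms and C6-O7 rises to a double bond. Each of the four named atoms carries two of these four bonds. The one molecule gives two. In isobutane, `C[CH:9](C)C`, C9 now bears the former H7 in the place of C6. In carbonic acid, `[O:7]=[C:6](O)O`, C6 now bears O7 as a doubly bonded oxygen with no hydrogen on it, beside two hydroxyl groups. The two barriers are taken from the minimum at the reactant end of the path; one level serves throughout, B3LYP-D3(BJ)/def2-SVP, for geometries and harmonic frequencies too; free energies are for an ideal gas at 1 atm, 298.15 K; in this class one molecule passes through the saddle point. The Gibbs free energy of activation is the electronic barrier plus the changes in zero-point energy and thermal enthalpy, plus the entropy term, which is minus the temperature times the change in entropy. This step's barrier goes from 73.4 kcal/mol in electronic energy to 68.9 kcal/mol in free energy: by -4.5 kcal/mol. A lone molecule gives up neither its translation nor much of its rotation on the way up, so the entropy term stays small: -0.1 kcal/mol. Over 191 counted steps of the class: a median correction of -5.2 kcal/mol, -6.4 kcal/mol to -3.9 kcal/mol for four in five; this step's correction lies inside that range. The rule to carry over: electronic barrier less 5.2 kcal/mol gives the barrier in free energy, within 1.3 kcal/mol for at least four in five counted steps. 73.4 kcal/mol less 5.2 kcal/mol leaves 68.2 kcal/mol; computed: 68.9 kcal/mol; the gap, 0.7 kcal/mol, lies inside the margin.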